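Notes to self on the loss of water from `C=C(O)[NH:2][CH:6](C)[OH:4]`. Start with what is drawn. C6 carries four different things: a methyl group, the hydrogen H6, the hydroxyl oxygen O4 and the nitrogen N2. N2 is an amine nitrogen with one hydrogen of its own, and on its other side it is bonded to a vinyl carbon that bears a hydroxyl group and a terminal methylene. With labels the whole step is `C=C(O)[NH:2][CH:6](C)[OH:4]>>C=C(O)/[NH+:2]=[C-:6]/C.[OH2:4]`.

Both leaving pieces come off the same carbon. C6-H6 breaks, C6-O4 breaks, and O4-H6 forms, so H6 ends up on the oxygen it sat next to and water departs. The three reacting atoms C6, O4 and H6 make a ring of three at the transition state. What stays is drawn as `C=C(O)/[NH+:2]=[C-:6]/C`, with a positive formal charge on N2, a negative one on C6, and C6-N2 rises to a double bond.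

What would one expect without numbers? The forecaster reasoned that the nitrogen would give its lone pair to the two-coordinate carbon left at C6, and that the enol oxygen and the methyl group would help further. It reasoned that the hydrogen would have to cross to an oxygen on the same carbon through a tight, badly bent three-centre arrangement. Two bonds would have to give way while the new one is only partly made, so the forecaster expected a high barrier, tempered by the help from nitrogen. The forecaster thought the products would lie high above the reactant, so the transition state should look like the products and come late. Within the hydrogen transfer, the forecaster expected C6-H6 to loosen before O4-H6 builds up, since the hydrogen would have to be pried off before the oxygen could hold it. The forecaster expected no intermediate and no plateau, just one continuous motion through one transition state.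

Conventions before any number: unless something else is named, an energy here is an electronic energy at B3LYP-D3(BJ)/def2-SVP in the gas phase, and a barrier is counted from the minimum at the reactant end of the path. Also, by bond order is meant the Wiberg bond order in the IAO basis.

Now walk the path from the reactant end. The thing to look at is where H6 stands relative to its two partners and how long the carbon-oxygen bond is. The calculation gives that at 1% of the stretch of the path in which the bonds change the electronic energy at B3LYP-D3(BJ)/def2-SVP in the gas phase is 23.1 kcal/mol above the minimum at the reactant end of the path, with O4-H6 at 2.11 Å (bond order 0.01), C6-H6 at 1.10 Å (0.93), C6-O4 at 1.70 Å (0.80).

Next stop is the top of the profile, again with an eye on the same three contacts. Where is it? According to the calculation, the transition state comes at 64% of the stretch of the path in which the bonds change. There, at 64% of the stretch of the path in which the bonds change the electronic energy at B3LYP-D3(BJ)/def2-SVP in the gas phase is 60.9 kcal/mol above the minimum at the reactant end of the path, with O4-H6 at 1.41 Å (bond order 0.23), C6-H6 at 1.18 Å (0.68), C6-O4 at 2.25 Å (0.40). For the two bonds that involve O4, C6-O4 is further along than O4-H6 at the transition state. For the two bonds at carbon, at the transition state, C6-H6 is less advanced than C6-O4.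

On the position of that point: the blind forecast that the transition state would be late does not hold: judged by how far the bond changes have come, the transition state is central.

How high is the climb? The calculation gives a 60.9 kcal/mol barrier in electronic energy above the minimum at the reactant end of the path at B3LYP-D3(BJ)/def2-SVP in the gas phase. Single points on the same geometries give a 63.8 kcal/mol barrier in electronic energy above the minimum at the reactant end of the path at ωB97M-V/def2-TZVP//B3LYP-D3(BJ)/def2-SVP in the gas phase. On the height: the blind forecast of 62.0 kcal/mol for the barrier in electronic energy above the minimum at the reactant end of the path at B3LYP-D3(BJ)/def2-SVP in the gas phase came out 1.1 kcal/mol too high, which counts as a hit.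

How do the midpoints of the hydrogen transfer fall? By the calculation, C6-H6 is half changed at 69% of the stretch of the path in which the bonds change, and O4-H6 is half changed at 69% of that stretch. On the sequence: the blind forecast that C6-H6 would change before O4-H6 along the path stays open: the calculation does not settle it.

On the shape of the path: the forecast that the path would run in one stage holds: along the path the bonds change in one stage.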